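What barrier does this step have in two kinds of calculation, where does it stand in its class, and what allowance belongs to a next step of that class?

In `C/[N:1]=[C:5](\C)[C:6](C)(O)[C:8](=O)O>>C[N:1]([C:8](=O)O)/[C:5](C)=[C:6](\C)O`, the bond to be made is N1-C8 and the bond to be broken is C8-C6. A class means here the same pattern of bonds that form, break or change their order, between the same elements; its members are steps of two public data sets, computed anew.

The two structures are isomers, both open chains, and neither carries a formal charge. In the reactant, N1 is an imine nitrogen: it carries a methyl group and is joined by a double bond to C5. C5 carries a methyl group of its own and is bonded to C6. As drawn, the two methyl groups stand on the same side of the N1-C5 double bond. C6 has no hydrogen; its four neighbours are C5, a methyl group, a hydroxyl group and C8. C8 is the carbon of a carboxylic acid group. N1 and C6 are both neighbours of C5, so the carboxylic acid group passes between two atoms linked through C5. The hydroxyl group on C6 and both oxygens on C8 keep their bonds, and no hydrogen changes its place. N1-C5 drops to a single bond, and C5-C6 rises to a double bond. At the saddle point, N1, C5, C6 and C8 form a ring of four atoms. The product is new in two places: N1 bears the carboxylic acid group, which makes it a carbamic acid, and the C5-C6 double bond carries the hydroxyl group on C6, which makes that end an enol.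

Gas phase, electronic energies, barriers from the minimum at the reactant end of the path; the geometries come from B3LYP-D3(BJ)/def2-SVP. From M06-2X/def2-TZVP to ωB97M-V/def2-TZVP this step's barrier goes from 51.6 kcal/mol to 51.8 kcal/mol: by +0.2 kcal/mol. That move has a median of -0.1 kcal/mol in its class (282 steps computed alike) and runs from -0.8 kcal/mol to +1.0 kcal/mol in eight of ten: this step lies inside that span. Between M06-2X/def2-TZVP and ωB97M-V/def2-TZVP the class's median move is small, -0.1 kcal/mol: on a next step of this class computed alike it is the allowance that counts: 1.1 kcal/mol around the barrier at M06-2X/def2-TZVP with the median added, as in eight of ten or more of these steps. For this step the sum is 51.5 kcal/mol and the barrier at ωB97M-V/def2-TZVP 51.8 kcal/mol: 0.3 kcal/mol apart, within the allowance; without the median added the miss is 0.2 kcal/mol; this step is itself among the 282 steps counted.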